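Notes to self on a forecast made without numbers, and how it compares with the calculation. What the forecaster could see: the two drawn structures, the list of bonds that change, and the method to be used. What it could not see: any energy, any length, any bond order.

The step is `C[C:4](=O)[CH:2](O)N[C:3](N)=[O:9]>>C[C:4](=O)[O:9][C:3]1(N)N[CH:2]1O`. In the reactant `C[C:4](=O)[CH:2](O)N[C:3](N)=[O:9]`, C2 carries a hydroxyl group and is bonded to the acetyl carbon C4 and to a nitrogen, and that nitrogen is bonded to C3. C3 also holds an amino group and a double bond to O9. In the product `C[C:4](=O)[O:9][C:3]1(N)N[CH:2]1O`, C2, C3 and that nitrogen make a three-membered ring, and the acetyl group hangs on O9 as an ester. Reading the two pictures side by side: C2-C3 forms, C4-O9 forms, C2-C4 breaks. In the drawings C3-O9 drops to a single bond. The four reacting atoms C2, C3, O9 and C4 form a ring of four at the saddle point.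

Now the forecast. The forecaster reasoned that C2-C4 is an ordinary carbon-carbon single bond with no leaving group to push it and no anion to take up the departing fragment. It reasoned that C3 would give up its conjugation with its two nitrogens as it becomes a tetrahedral ring carbon. The forecaster thought that the hydroxyl group on C2 and the amino group on C3 could help somewhat, but it thought that they could not make up for closing a small ring while, as it mistakenly supposed, two conjugated carbonyl systems are destroyed; only the urea carbonyl at C3 is lost, and the acetyl carbonyl survives in the ester. The forecaster concluded that the step should be very costly. It also expected the product to lie above the reactant, so the transition state should look like the product. The forecaster pictured C2 bridging between C3 and C4, and it expected the forming contact to be the shorter of the two partial bonds.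

Geometry comes before energy. At the saddle point the calculation gives lengths of 1.91 Å for C2-C3 and 1.57 Å for C4-O9 and 2.16 Å for C2-C4 at the transition state.

For how far the bonds have changed a definition is needed: by bond order is meant the Wiberg bond order in the IAO basis, by charge the IAO charge, at B3LYP-D3(BJ)/def2-SVP on the data set's geometries. With that, the calculation gives C2-C3 with a bond order of 0.33 at the transition state, C4-O9 with a bond order of 0.65 and C2-C4 with a bond order of 0.32. The fourth bond of the ring appears as C3-O9 with a bond order of 1.13. On how far each has come: C2-C3 stands at 36% of its change in bond order, and C4-O9 stands at 60% of its change in bond order. For the bond to the acetyl carbon, C2-C4 stands at 65% of its change in bond order. As an average, the three forming and breaking bonds have made 54% of their change in bond order on average. Comparing the two new bonds: at the transition state, C2-C3 is less advanced than C4-O9. The charges on the two carbons that flank O9 come out as a charge of 0.47 e on C4 at the transition state and a charge of 0.50 e on C3.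

Next the energies, with the convention stated once: energies are given in electronic energy at B3LYP-D3/TZVP in the gas phase, unless something else is named, and a barrier is counted from the reactant as the data set optimised it on its own. The energies are the RGD1 data set's own, at B3LYP-D3/TZVP; the set assigned the saddle point to this reaction with a trained classifier and reports no path followed from it at a DFT level; bond orders and charges are ours, at B3LYP-D3(BJ)/def2-SVP on the data set's geometries. The calculation gives a barrier of 86.3 kcal/mol in electronic energy at B3LYP-D3/TZVP in the gas phase (above the reactant as the data set optimised it on its own). Between the two sides it gives a reaction energy of 38.6 kcal/mol in electronic energy at B3LYP-D3/TZVP in the gas phase (between the molecules of the two sides, each as the data set optimised it on its own). For the way back it gives a 47.7 kcal/mol reverse barrier in electronic energy at B3LYP-D3/TZVP in the gas phase (above the product as the data set optimised it on its own).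

Verdicts, item by item. On the height: the blind forecast of 63.0 kcal/mol for the barrier in electronic energy at B3LYP-D3/TZVP in the gas phase (above the reactant as the data set optimised it on its own) came out 23.3 kcal/mol too low. On the look of the saddle point: the blind forecast that the transition state would be late does not hold: this is a central transition state. On the new carbon-carbon contact: the blind forecast of 1.95 Å for C2-C3 at the transition state came out 0.04 Å too long, which counts as a hit. On the carbon-carbon contact to the acetyl group: the forecast of 2.10 Å for C2-C4 came out 0.06 Å too short, which counts as a hit.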